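The ring in which the bonds change holds five reacting atoms at the saddle point of this step: `CC[CH:3]=[N+:1]=[N-:2].c1cc([C:8]#[CH:4])co1>>CC[C@@H:3]1[N:1]=[N:2][CH:4]=[C:8]1c1ccoc1`. Those atoms are C3, N1, N2, C4 and C8.

Which bonds must change? C3 carries an ethyl group and stands at one end of the diazo unit, bonded to N1, and N2 is the terminal nitrogen. The alkyne has a hydrogen on C4 and the furan ring on C8. In the product C3 is bonded to C8 and N2 to C4, so two bonds form: C3-C8 and N2-C4. C3-N1 drops to a single bond. The triple bond between C8 and C4 is drawn as a double bond in the product.

As drawn, from left to right, this step is a 1,3-dipolar cycloaddition of a diazo compound to an alkyne.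

How high is the barrier on the structures as they were found? The saddle point and the minima on both sides were optimised at B3LYP-D3(BJ)/def2-SVP in the gas phase, and each further level here is a single point on those structures. Unless the sentence names something else, read every energy as electronic energy at B3LYP-D3(BJ)/def2-SVP in the gas phase and every barrier as measured from the separated molecules. The step faces an 11.5 kcal/mol barrier in electronic energy above the separated molecules at B3LYP-D3(BJ)/def2-SVP in the gas phase. Between its two sides the calculation finds a reaction energy that comes to -58.3 kcal/mol in electronic energy between the separate, relaxed molecules of the two sides at B3LYP-D3(BJ)/def2-SVP in the gas phase.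

What does a different functional give on the same structures? The single point at M06-2X/6-31G(d) yields a 13.1 kcal/mol barrier in electronic energy above the separated molecules at M06-2X/6-31G(d)//B3LYP-D3(BJ)/def2-SVP in the gas phase. From B3LYP-D3(BJ)/def2-SVP to M06-2X/6-31G(d)//B3LYP-D3(BJ)/def2-SVP the barrier, counted from the separated molecules, rises by 1.6 kcal/mol; both barriers are in electronic energy in the gas phase. For the two sides of the step there is a reaction energy that comes to -63.5 kcal/mol in electronic energy between the separate, relaxed molecules of the two sides at M06-2X/6-31G(d)//B3LYP-D3(BJ)/def2-SVP in the gas phase.

And what happens when the basis set is exchanged as well, at M06-2X/def2-TZVP? The two sides of the step now stand at a reaction energy that comes to -55.6 kcal/mol in electronic energy between the separate, relaxed molecules of the two sides at M06-2X/def2-TZVP//B3LYP-D3(BJ)/def2-SVP in the gas phase. The saddle point comes out with a 16.2 kcal/mol barrier in electronic energy above the separated molecules at M06-2X/def2-TZVP//B3LYP-D3(BJ)/def2-SVP in the gas phase. From B3LYP-D3(BJ)/def2-SVP to M06-2X/def2-TZVP//B3LYP-D3(BJ)/def2-SVP the barrier, counted from the separated molecules, rises by 4.7 kcal/mol; both barriers are in electronic energy in the gas phase.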